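How high is the barrier for the step we have drawn on the board, `[C:8](=[O:5])(C)[O:6][C@:2]1(CCCC[C@@H:4]1N1CCC2(CC1)[C@H](c1ccccc1)CNC2=O)c1cccc(F)c1>>[C:8](C)([OH:5])=[O:6].c1([C:2]2CCCC[C:4]=2N2CCC3([C@@H](CNC3=O)c3ccccc3)CC2)cc(F)ccc1`? In kind, the step is a loss of acetic acid from an acetate. Let us read the structures slowly. On the left, C2 and C4 are neighbours in a six-membered carbocycle. C2 carries O6 of the acetate and a fluorophenyl ring; C4 carries H4 and the nitrogen of a second six-membered ring. On the right, the former H4 is bonded to O5, and C2 and C4 share a double bond. Three bonds have to form or break: O5-H4 forms, O6-C2 breaks and C4-H4 breaks. Within the acetate, C8-O5 becomes a single bond and C8-O6 rises to a double bond, and in the carbocycle C2-C4 becomes double.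

How far apart are O6 and C2 at the saddle, and where is H4 between C4 and O5? In the reactant we find O6-C2 of length 1.48 Å at the path's reactant end, and the saddle point shows an O6-C2 separation of 2.21 Å at the saddle. For the hydrogen, the reactant has C4-H4 at 1.09 Å at the path's start, and the saddle point has C4-H4 at 1.22 Å in the transition state. For the new bond to H4, the saddle point has O5-H4 of length 1.47 Å at the saddle point, and the acetic acid among the products has O5-H4 of length 0.98 Å in the path's last minimum.

What do the bond orders say of the same picture? For this question, the bond orders are of Wiberg's kind, computed with GFN2-xTB. The two breaking bonds show an O6-C2 bond order of 0.19 in the transition state and a C4-H4 bond order of 0.55. The new bond shows an O5-H4 bond order of 0.24. And what of the acetate carbon? C8 has a C8-O5 bond order of 1.42 and a C8-O6 bond order of 1.51. The two ring carbons have a C2-C4 bond order of 1.26.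

We turn to the height: gas-phase free energy (low modes after Grimme, 1 atm and 298 K) is meant, measured from the minimum at the start of the path. The source of the structures and energies is OrbMol v2, which is a neural network potential. The potential was built to copy ωB97M-V/def2-TZVPD. A small network taught on like steps at the potential's target DFT level adjusted the electronic energies and left the geometries unchanged. For this step the calculation yields a barrier of 32.7 kcal/mol. And where do the products lie? The step has an energy of reaction of -8.1 kcal/mol from start to end of the path, where the products remain together as one complex. The path started from one starting conformer. The correction enters the electronic energy only, and the thermal terms are the potential's own.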